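What could the forecaster see, and what not? It had the structures, the bonds that change, the level and the medium; it had no number of the calculation. The reaction as drawn is `C[NH:9][CH:2](C)[C:5](=O)[NH:7]N>>C[NH:9][C:5](=O)[CH:2](C)[NH:7]N`. In the reactant, N9 carries a methyl group and stands on C2, which also bears a methyl group; C5 is the carbonyl carbon, and N7 on it carries the terminal amino group. In the product, N9 stands on C5 and N7 stands on C2. So C2-N7 and N9-C5 form, while C2-N9 and N7-C5 break, and the reacting atoms make a ring of four atoms at the transition state.

What could be argued from that picture alone? The forecaster reasoned that the two nitrogens would trade places in one event. It thought that each nitrogen lone pair would have to engage two carbons at once. Although the carbonyl oxygen on C5 can take up negative charge, the forecaster mistakenly argued that neither carbon would offer a group able to stabilise developing charge. The forecaster inferred from this a figure for the barrier. For the geometry, the forecaster assumed that C2-N9 and N7-C5 would each stretch beyond a normal length by a similar amount, and it guessed a length for each. The forecaster concluded that reactant and product would be so closely related that the transition state should be central, with forming and breaking bonds of comparable length.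

What has to be known now is how high the climb stands, and that needs a convention. The level is B3LYP-D3(BJ)/def2-SVP in the gas phase and the energies are given in electronic energy, unless something else is named; a barrier is counted from the minimum at the reactant end of the path. The calculation gives an 88.1 kcal/mol barrier in electronic energy above the minimum at the reactant end of the path at B3LYP-D3(BJ)/def2-SVP in the gas phase. The blind forecast of 65.0 kcal/mol for the barrier in electronic energy above the minimum at the reactant end of the path at B3LYP-D3(BJ)/def2-SVP in the gas phase came out 23.1 kcal/mol too low.

What separates the two ends of the path? The calculation reports a reaction energy of 2.6 kcal/mol in electronic energy between the minima at the two ends of the path at B3LYP-D3(BJ)/def2-SVP in the gas phase.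

Is there one saddle point for all four bonds? The optimised structure has a single imaginary frequency of 255i cm-1, and the path runs in one stage. Which bonds carry that mode? Of the stretching of the four forming and breaking bonds in the imaginary mode, C2-N9 makes up 68%. Of the stretching of the four forming and breaking bonds in the imaginary mode, C2-N7 makes up 24%. Of the stretching of the four forming and breaking bonds in the imaginary mode, N9-C5 makes up 5%, and of the stretching of the four forming and breaking bonds in the imaginary mode, N7-C5 makes up 2%.

Now the lengths of the bonds that break. The path holds C2-N9 measuring 1.45 Å at the reactant end of the path, then C2-N9 measuring 2.23 Å at the transition state. The forecast of 1.95 Å for C2-N9 came out 0.28 Å too short.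

What of the other bond that breaks? Its two points are N7-C5 measuring 1.36 Å at the reactant end of the path and N7-C5 measuring 1.51 Å at the transition state. The forecast of 1.90 Å for N7-C5 came out 0.39 Å too long.

And the two bonds that form? The optimised geometry gives C2-N7 measuring 2.30 Å, beside C2-N7 measuring 1.48 Å at the product end of the path. The second shows N9-C5 measuring 1.51 Å at the transition state, beside N9-C5 measuring 1.37 Å at the product end of the path.

How far has each bond come in its own terms? That question takes a bond order. Bond orders are Wiberg bond orders in the IAO basis and charges are IAO charges. The bond order of C2-N9 at the transition state, 0.33, is smaller than that of N7-C5, 0.84. The bond order of C2-N7 at the transition state, 0.22, is smaller than that of N9-C5, 0.82. Set against each bond's own change, C2-N9 has made 68% of its change in bond order at the transition state, and N7-C5 has made 32% of its change in bond order. N9-C5 has made 66% of its change in bond order, and C2-N7 has made 22% of its change in bond order. The four forming and breaking bonds have made 47% of their change in bond order on average. The blind forecast that the transition state would be central holds: this is a central transition state.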